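At the saddle point of the step below, how far has each of the two sulfur-sulfur bonds in play come? The step as drawn is `COC[S-:8].C[S:4][S:5]c1cccc(F)c1>>COC[S:8][S:5]c1cccc(F)c1.C[S-:4]`. The step drawn here, read from left to right, is a thiol-disulfide exchange, in which a thiolate attacks one sulfur of a disulfide and the other sulfur leaves as a thiolate. This calculation treats one thiolate anion and one disulfide in a continuum model of the solvent, with no explicit solvent molecule and with no thiol or added base. In the drawing, partner A is `COC[S-:8]`, which bears S8, and partner B is `C[S:4][S:5]c1cccc(F)c1`, which bears S4 and S5.

S8 carries the formal negative charge and stands on a methylene carbon that also bears a methoxy group. S5 stands on an aromatic ring with a fluorine meta to the sulfur, and S4 bears a methyl group. One bond forms, S8-S5, and one breaks, S5-S4, so S5 is the atom that changes partners and S4 leaves with its methyl group as the anion. Three questions open up. What are the two distances at the saddle point? Which bond has come further? Which partner pays for the change of shape?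

The optimised saddle point, with a single imaginary frequency of 92i cm-1, has lengths of 2.44 Å for S8-S5 and 2.57 Å for S5-S4 at the transition state. The breaking bond starts from S5-S4 at 2.11 Å at the reactant end of the path, and the forming bond ends as S8-S5 at 2.16 Å at the product end of the path. To follow the electrons, a second description is useful: the charges are IAO charges and the bond orders are of Wiberg's kind, in the IAO basis. The saddle point carries a bond order of 0.53 for S8-S5 at the transition state and a bond order of 0.42 for S5-S4. In terms of progress, S8-S5 has made 60% of its change in bond order, and S5-S4 has made 64% of its change in bond order. On that count, S5-S4 and S8-S5 are about equally far along at the transition state. Averaged over the pair, the two forming and breaking bonds have made 62% of their change in bond order on average at the transition state, and the transition state is late.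

Which partner hands over electrons on the way there? Partner A has given up 0.59 e of charge at the transition state, and partner B has taken up 0.59 e of charge at the transition state.

What, then, does the change of shape cost? Unless something else is named, barriers are counted from the complex of the two partners and given in electronic energy, in a conductor-like polarizable continuum model of water, at B3LYP-D3(BJ)/ma-def2-SVP (with p functions on hydrogen); the geometries were optimised in that medium too. Here, the electronic distortion energy of partner B at B3LYP-D3(BJ)/ma-def2-SVP (with p functions on hydrogen) in a conductor-like polarizable continuum model of water, 18.5 kcal/mol, is larger than that of partner A, 0.5 kcal/mol. Set against this cost is an electronic interaction energy of -20.3 kcal/mol between the two distorted partners at the transition state at B3LYP-D3(BJ)/ma-def2-SVP (with p functions on hydrogen) in a conductor-like polarizable continuum model of water.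

How high is the barrier? In the calculation, one set of structures, the saddle point and the minima on both sides as optimised at B3LYP-D3(BJ)/ma-def2-SVP (with p functions on hydrogen), gives a barrier in electronic energy above the complex of the two partners in a conductor-like polarizable continuum model of water of 2.3 kcal/mol at B3LYP-D3(BJ)/ma-def2-SVP (with p functions on hydrogen), 5.7 kcal/mol at PBE0-D3(BJ)/def2-TZVP, 11.3 kcal/mol at ωB97M-V/def2-TZVP and 12.4 kcal/mol at ωB97X-D/def2-TZVP.

Where does the step end? The calculation arrives at a reaction energy that comes to 1.2 kcal/mol between the minima at the two ends of the path, in electronic energy at B3LYP-D3(BJ)/ma-def2-SVP (with p functions on hydrogen) in a conductor-like polarizable continuum model of water.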